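`COc1ccc([C:8]2=[CH:2][S:1][C@@H:5]2C)cc1>>COc1ccc(/[C:8]([CH:2]=[S:1])=[CH:5]\C)cc1`

`COC(OC)[C:8]1=[CH:2][S:1][C@H:5]1C>>COC(OC)/[C:8]([CH:2]=[S:1])=[CH:5]\C`

As drawn, from left to right, either reaction is a four-electron ring opening of a 2H-thiete.

The single change between the two structures is the group on C8: the 4-methoxyphenyl member carries there a benzene ring with a methoxy group at the ring position opposite C8, and the dimethoxymethyl member carries a saturated carbon bearing two methoxy groups and a hydrogen. Everything else is common to both molecules. Each reactant is a four-membered ring of S1, C2, C8 and C5, with a double bond between C2 and C8; C2 bears a hydrogen, and C5 bears a hydrogen and a methyl group. In both reactions S1-C5 breaks, and no new bond joins atoms that were apart. The ring opens to a chain of the same four atoms, running S1, C2, C8, C5. As drawn, S1-C2 rises to a double bond, C8-C5 rises to a double bond and C2-C8 drops to a single bond. C8 itself neither gains nor loses a bond, and it is directly bonded to C5, one end of the bond that breaks. Each product is an open-chain thioaldehyde with an alkene at C8, and the methyl group stands on the alkene end C5.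

All barriers here are electronic energies in the gas phase; a gap is called only where it is larger than 1.0 kcal/mol; the geometries come from B3LYP-D3(BJ)/def2-SVP for both levels; both members' barriers are counted from the reactant at its lowest located minimum. For the 4-methoxyphenyl member the barrier at B3LYP-D3(BJ)/def2-SVP is 22.3 kcal/mol, for the dimethoxymethyl member it is 20.8 kcal/mol; the gap is 1.5 kcal/mol, and the lower barrier is the dimethoxymethyl member's. At B3LYP-D3(BJ)/def2-TZVP the calculation gives 22.1 kcal/mol for the 4-methoxyphenyl member and 21.3 kcal/mol for the dimethoxymethyl member, a gap of 0.8 kcal/mol: too close to call. Set against B3LYP-D3(BJ)/def2-SVP, B3LYP-D3(BJ)/def2-TZVP moves the 4-methoxyphenyl member's barrier by -0.2 kcal/mol and the dimethoxymethyl member's by +0.5 kcal/mol: the gap (the dimethoxymethyl member's barrier less the 4-methoxyphenyl member's) goes from -1.5 kcal/mol to -0.8 kcal/mol and so moves by 0.7 kcal/mol. Among 114 counted pairs that 91 reactions of the class form, a gap moves by 0.3 kcal/mol in the median where a barrier moves by 0.2 kcal/mol (sizes alone), and by 0.6 kcal/mol or less in eight pairs of ten; 72 of the pairs have a gap that is called at B3LYP-D3(BJ)/def2-SVP: at B3LYP-D3(BJ)/def2-TZVP the order is kept in 66 of these, turned round in none and too close to call in 6; the count takes in this pair too. For a further pair of this class, what the gap is at B3LYP-D3(BJ)/def2-SVP serves as the estimate at B3LYP-D3(BJ)/def2-TZVP, and eight of ten stay within 0.6 kcal/mol of that; a barrier by itself moves by 0.2 kcal/mol in the median, no further than a gap (0.3 kcal/mol); these numbers are on the change of level alone, not on how true either level is. With 0.7 kcal/mol, the move of this pair's gap lies beyond the allowance of 0.6 kcal/mol; and the order that is called at B3LYP-D3(BJ)/def2-SVP cannot be called at B3LYP-D3(BJ)/def2-TZVP.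

How often such an estimate holds was counted on some computed cases of the class; for further cases it may hold less often.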